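I start with the drawing. The step as drawn is `C1CO[B:7]([CH2:9][C:4]#[CH:6])O1.C1CC([CH:1]=[O:5])C1>>C1CC([C@@H:1]([CH:6]=[C:4]=[CH2:9])[O:5][B:7]2OCCO2)C1`. Partner A is `[CH:6]#[C:4][CH2:9][B:7]1OCCO1`, which bears C4, C6, B7 and C9, and partner B is `[O:5]=[CH:1]C1CCC1`, which bears C1 and O5. B7 holds two ring oxygens and the methylene carbon C9. C9 is bonded to C4, and C4 is triple-bonded to C6. C6 carries one hydrogen. C1 is the aldehyde carbon: it bears one hydrogen, a cyclobutyl group and O5. As drawn, from left to right, this step is a propargylboration of an aldehyde, in which the far end of the triple bond takes the carbonyl carbon over a ring of six.

Now the bookkeeping. Two bonds must form: C6-C1 and B7-O5. One must break: C9-B7. The drawn product also has O5-C1 as a single bond and C4-C6 as a double bond, and C4-C9 gains double-bond character. What are the lengths of the three reacting bonds at the saddle point? How far has each one moved? How high is the climb, and where does the step end?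

I take the geometry next. The reacting atoms B7, O5, C1, C6, C4 and C9 form a ring of six atoms at the transition state. The optimised structure has 2.20 Å for C6-C1 and 1.53 Å for B7-O5 and 1.75 Å for C9-B7 at the transition state. I need the convention for the bonds: the bond orders are of Wiberg's kind, in the IAO basis and the charges are IAO charges, at B3LYP-D3(BJ)/def2-SVP. The computed bond orders are C6-C1 with a bond order of 0.29 at the transition state, B7-O5 with a bond order of 0.73 and C9-B7 with a bond order of 0.66.

How far has each bond come? B7-O5 stands at 62% of its change in bond order. C6-C1 stands at 30% of its change in bond order. C9-B7 stands at 30% of its change in bond order. B7-O5 is further along than C6-C1 at the transition state, and at the transition state, B7-O5 is further along than C9-B7. Where on the path does that put me? This is a central transition state, with the three forming and breaking bonds have made 40% of their change in bond order on average at the transition state.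

Which pairing of frontier orbitals lies closer? The gap from the HOMO of partner B to the LUMO of partner A at B3LYP-D3(BJ)/def2-SVP, 7.8 eV, is larger than the gap from the HOMO of partner A to the LUMO of partner B at B3LYP-D3(BJ)/def2-SVP, 6.1 eV.

Now the energy, and I fix the convention: unless something else is named, barriers are counted from the separated molecules and given in electronic energy, in the gas phase, at ωB97X-D/def2-SVP//B3LYP-D3(BJ)/def2-SVP. How high is the climb? The calculation gives a 3.4 kcal/mol barrier above the separated molecules, in electronic energy at ωB97X-D/def2-SVP//B3LYP-D3(BJ)/def2-SVP in the gas phase.

What does it cost to bend each partner into shape? The electronic distortion energy of partner A at B3LYP-D3(BJ)/def2-SVP in the gas phase, 41.6 kcal/mol, is larger than that of partner B, 10.3 kcal/mol. What do the two distorted partners get back from each other? Their contact brings an electronic interaction energy of -52.0 kcal/mol between the two distorted partners at the transition state at B3LYP-D3(BJ)/def2-SVP in the gas phase.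

Where does the step end? Its end point is a reaction energy that comes to -47.0 kcal/mol between the separate, relaxed molecules of the two sides, in electronic energy at ωB97X-D/def2-SVP//B3LYP-D3(BJ)/def2-SVP in the gas phase.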